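What changes in this step, bond by bond, and how high is its barrier? Let us take it patiently, beginning with the drawing: `COc1ccccc1[C-:6]([CH:3]=[CH2:1])[N+:5](C)=[CH2:7]>>COc1ccccc1[C:6]1=[CH:3][CH2:1][CH2:7][N:5]1C`. The step drawn here, read from left to right, is a 1,5-electrocyclisation of a C-vinyl azomethine ylide.

Look at C6 in the reactant. It carries the formal negative charge, and three groups sit on it: an aryl ring, a vinyl group and the nitrogen N5. The aryl ring is a phenyl ring with a methoxy group on the carbon next to the one bonded to C6. The vinyl group is C3 joined by a double bond to C1; C3 bears one hydrogen, and C1 is a methylene end with two hydrogens. N5 carries the formal positive charge, a methyl group, and a double bond to C7, another methylene end. Read along the chain and you meet five atoms in a row: C1, C3, C6, N5, C7. The two terminal atoms, C1 and C7, are both methylene carbons, and neither bears a substituent.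

Now go across the arrow. One bond forms: C7-C1, joining those two ends. C6-C3 rises to a double bond. N5-C7 drops to a single bond, and C3-C1 drops to a single bond as well. The product holds a new five-membered ring. In it, C6 bears the aryl ring, N5 and its double bond to C3, and N5, now uncharged, keeps its methyl group. The formal charges of the reactant are gone.

Electronic energies in the gas phase, barriers from the reactant at its lowest located minimum; both levels on geometries from B3LYP-D3(BJ)/def2-SVP. At M06-2X/def2-TZVP this step's barrier is 12.6 kcal/mol, at ωB97M-V/def2-TZVP 10.7 kcal/mol: a move by -1.9 kcal/mol. That move has a median of -1.7 kcal/mol in its class (49 steps computed alike) and runs from -2.4 kcal/mol to -1.4 kcal/mol in eight of ten: this step lies inside that span. For a next step of this class computed alike: add the class's median to the barrier at M06-2X/def2-TZVP and allow for 0.7 kcal/mol: in eight of ten or more of these steps the sum lay that near the barrier at ωB97M-V/def2-TZVP. For this step too the sum came within the allowance: 10.9 kcal/mol, 0.2 kcal/mol from its barrier at ωB97M-V/def2-TZVP; with nothing added the two barriers lie 1.9 kcal/mol apart; this step is itself among the 49 steps counted.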